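Read the partners as drawn. On one side stands `CS/[CH:9]=[CH:2]/[CH:8]=[CH2:7]`, a chain of four carbons, C9, C2, C8 and C7, with a methylthio group on C9 and a methylene end at C7. On the other stands `c1cncc(C[CH:6]=[O:5])c1`, an aldehyde whose carbon C6 carries the oxygen O5, a hydrogen, and a methylene group bearing the 3-pyridyl ring. The 2-furyl member keeps that chain and replaces only the ring, giving `c1coc(C[CH:6]=[O:5])c1`.

Which bonds must change? Two bonds form, C9-C6 and C7-O5, and the atoms C9, C2, C8, C7, O5 and C6 close into one ring of six: `CS[C@@H:9]1[CH:2]=[CH:8][CH2:7][O:5][C@@H:6]1Cc1cccnc1` in the 3-pyridyl member, `CS[C@@H:9]1[CH:2]=[CH:8][CH2:7][O:5][C@@H:6]1Cc1ccco1` in the 2-furyl member. C2-C8 rises to a double bond, and C9-C2, C8-C7 and C6-O5 each drop to a single bond.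

Where does the change sit? The varied ring stands on no reacting atom but on an atom next to one: the methylene group lies between it and C6. Does a change at that distance reach the barrier, and in which direction?

Energies here follow one convention: unless something else is named, barriers are counted from the separated molecules and given in electronic energy, in the gas phase, at ωB97M-V/def2-TZVP//B3LYP-D3(BJ)/def2-SVP. In the calculation, from the 2-furyl member to the 3-pyridyl member the barrier in electronic energy above the separated molecules at ωB97M-V/def2-TZVP//B3LYP-D3(BJ)/def2-SVP in the gas phase goes down by 1.5 kcal/mol, from 25.3 kcal/mol to 23.8 kcal/mol.

What do the two transition states look like? Each is endo, with the reacting atoms in a ring of six. The bond to ask about next is C9-C6, the one that reaches the atom beside the changed group. How long is it in each member, and how far has it come? Then C7-O5, the bond at the oxygen, with the same two questions. By bond order is meant the Wiberg bond order in the IAO basis, at B3LYP-D3(BJ)/def2-SVP. In the optimised structures, the two members are about the same in the C9-C6 distance, the C7-O5 distance, the share of its change in bond order that C9-C6 has made and the share of its change in bond order that C7-O5 has made, all at the transition state.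

Where on the path does each saddle point stand? The transition state is central in both members.

And where does the step end? The two products as drawn differ only in the ring on the methylene group. For the computed products, the reaction energy in electronic energy between the separate, relaxed molecules of the two sides at ωB97M-V/def2-TZVP//B3LYP-D3(BJ)/def2-SVP in the gas phase for the 2-furyl member, -28.6 kcal/mol, and that for the 3-pyridyl member, -28.6 kcal/mol, are about the same.

One question remains: how far does the effect hang on the level of theory? The two transition states give a second pair of numbers: the barrier in electronic energy above the separated molecules at B3LYP-D3(BJ)/def2-SVP in the gas phase for the 3-pyridyl member, 17.0 kcal/mol, is lower than that for the 2-furyl member, 19.9 kcal/mol.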